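`CN(C)C(=O)[C:9]1=[CH:4][C@@H:1]2[C:2](C)=[CH:7][C@H:5]1[C:11](=O)[O:10]2`

The dimethylamide group sits on C9, which carries a double bond to C4, and a methyl group sits on C2, which carries a double bond to C7. C9 is bonded to the bridgehead C5, and C2 is bonded to the bridgehead C1. C5 also bears the carbonyl carbon C11, C1 bears the oxygen O10, and C11 and O10 are bonded to each other, so a two-atom bridge spans the carbon ring. That ring has six members. The step as drawn is `CN(C)C(=O)[C:9]1=[CH:4][C@@H:1]2[C:2](C)=[CH:7][C@H:5]1[C:11](=O)[O:10]2>>CN(C)C(=O)[c:9]1[cH:5][cH:7][c:2](C)[cH:1][cH:4]1.O=[C:11]=[O:10]`. The step drawn here, read from left to right, is a retro-Diels-Alder loss of carbon dioxide from the bicyclic adduct of a 2-pyrone and an alkyne. C1-O10 and C5-C11 break, and C11 and O10 leave as carbon dioxide.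

The forecaster expected the step to be strongly exothermic and comparatively easy, because the ring would only have to flatten. The forecaster reasoned that C1-O10 would be intrinsically weaker than C5-C11. The methyl group on C2 should stabilize positive character at the allylic position C1 as O10 departs. The dimethylamide group on C9 should disfavor positive character at C5. The forecaster concluded that C1-O10 should stretch first and that C5-C11 should follow within the same motion. It expected a single continuous path with no intermediate. It reasoned that a very exothermic step should pass through an early transition state that resembles the reactant.

For the energies that come next, barriers are counted from the minimum at the reactant end of the path; unless something else is named they are given in electronic energy, in the gas phase, at B3LYP-D3(BJ)/def2-SVP. Likewise, by bond order is meant the Wiberg bond order in the IAO basis. The atoms to look at are C5, C11, C1 and O10, and at 3% of the stretch of the path in which the bonds change the electronic energy at B3LYP-D3(BJ)/def2-SVP in the gas phase is 5.6 kcal/mol above the minimum at the reactant end of the path, with C5-C11 at 1.56 Å (bond order 0.88), C1-O10 at 1.60 Å (0.80).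

Where does the transition state lie? The transition state comes at 35% of the stretch of the path in which the bonds change. On the position of the saddle point, the blind forecast that the transition state would be early holds: the two breaking bonds have made 38% of their change in bond order at the transition state, on average: by that measure (under 40% early, over 60% late) it is early; where it lies on the way, in per cent of the stretch, is another measure.

How high does the transition state stand? The calculation gives a barrier of 20.1 kcal/mol in electronic energy above the minimum at the reactant end of the path at ωB97M-V/def2-TZVP//B3LYP-D3(BJ)/def2-SVP in the gas phase. The path itself carries a barrier of 15.5 kcal/mol in electronic energy above the minimum at the reactant end of the path at B3LYP-D3(BJ)/def2-SVP in the gas phase. The blind forecast of 24.0 kcal/mol for the barrier in electronic energy above the minimum at the reactant end of the path at B3LYP-D3(BJ)/def2-SVP in the gas phase was 8.5 kcal/mol too high.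

Do C1-O10 and C5-C11 change together or one after the other? C1-O10 reaches half of its change at 34% of the stretch of the path in which the bonds change, while C5-C11 reaches half of its change at 53% of that stretch. At the transition state, C5-C11 is less advanced than C1-O10. As for the sequence, the blind forecast that C1-O10 would change before C5-C11 along the path holds: along the path C1-O10 changes before C5-C11. The forecast that the path would run in one stage holds: along the path the bonds change in one stage.

The next look goes to C5-C11 and C1-O10, and at 49% of the stretch of the path in which the bonds change the electronic energy at B3LYP-D3(BJ)/def2-SVP in the gas phase is 12.7 kcal/mol above the minimum at the reactant end of the path, with C5-C11 at 1.83 Å (bond order 0.52), C1-O10 at 2.08 Å (0.25). The point at 49% of that stretch is not the path's end: its energy stands 62.9 kcal/mol above the minimum at the product end of the path. The step has a -50.2 kcal/mol reaction energy in electronic energy between the minima at the two ends of the path at B3LYP-D3(BJ)/def2-SVP in the gas phase.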